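Reading the drawing, I start with the five-membered ring of the starting material `[O:4]=[C:9]1[CH:10]=[C:3](c2ccccc2-c2cc(F)cc(F)c2)[O:2][C:6]1=[O:8]`. C3 carries a phenyl ring, and the next carbon of that phenyl ring carries a difluorophenyl group. C3 is joined to the ring oxygen O2 and, by a double bond, to C10, which bears a hydrogen. C9 and C6 are two neighbouring carbonyl carbons: C9 holds O4, C6 holds O8, and C6 closes the ring onto O2.

The reaction as drawn is `Fc1cc(F)cc(-c2ccccc2[C:3]2=[CH:10][C:9](=[O:4])[C:6](=[O:8])[O:2]2)c1>>Fc1cc(F)cc(-c2ccccc2[C:3]([CH:10]=[C:9]=[O:4])=[O:2])c1.[C-:6]#[O+:8]`.

As drawn, from left to right, this step is a loss of carbon monoxide from a furan-2,3-dione to an alpha-oxoketene.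

Two bonds break, O2-C6 and C6-C9, and none forms. C6 and O8 leave as `[C-]#[O+]`. In the remaining chain O2-C3 rises to a double bond, C9-C10 rises to a double bond, and C10-C3 drops to a single bond.

The forecaster reasoned that C6-C9 would be the weak point of the ring with two electron-poor carbons side by side. That bond should break first and let C9 and C10 slide toward the ketene arrangement. The forecaster thought that O2-C6 would break only later because the ring oxygen would donate lone-pair density into C6. Both breaks should still be coupled through the same departing carbon monoxide. A single stage should result, with one transition state and no pause at an open-chain species. The forecaster judged that the transition state would sit roughly midway since only bonds would break. The forecaster assumed that the remote aryl groups would lower the barrier a little.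

Now to the calculation. The level is B3LYP-D3(BJ)/def2-SVP in the gas phase and the energies are given in electronic energy, unless something else is named; a barrier is counted from the minimum at the reactant end of the path. By bond order is meant the Wiberg bond order in the IAO basis.

Take the two bonds at C6, O2-C6 and C6-C9. At 1% of the stretch of the path in which the bonds change the electronic energy at B3LYP-D3(BJ)/def2-SVP in the gas phase is 5.0 kcal/mol above the minimum at the reactant end of the path, with O2-C6 at 1.47 Å (bond order 0.89), C6-C9 at 1.62 Å (0.83).

Where does the transition state lie? The transition state lies at 48% of the stretch of the path in which the bonds change. The blind forecast that the transition state would be central does not hold: judged by how far the bond changes have come, the transition state is late.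

The climb to this saddle point comes out as a barrier of 27.7 kcal/mol in electronic energy above the minimum at the reactant end of the path at B3LYP-D3(BJ)/def2-SVP in the gas phase. Beside it stands a barrier of 27.4 kcal/mol in electronic energy above the minimum at the reactant end of the path at ωB97M-V/def2-TZVP//B3LYP-D3(BJ)/def2-SVP in the gas phase. On the height of the climb, the blind forecast of 33.0 kcal/mol for the barrier in electronic energy above the minimum at the reactant end of the path at B3LYP-D3(BJ)/def2-SVP in the gas phase came out 5.3 kcal/mol too high.

Do O2-C6 and C6-C9 change together or one after the other? O2-C6 reaches half of its change at 26% of the stretch of the path in which the bonds change, and C6-C9 reaches half of its change at 42% of that stretch. At the transition state, C6-C9 is less advanced than O2-C6. The blind forecast that C6-C9 would change before O2-C6 along the path does not hold: along the path O2-C6 changes before C6-C9. As for the shape of the path, the forecast that the path would run in one stage holds: the path runs in one stage.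

The two bonds at C6, O2-C6 and C6-C9, are the ones to read once more. At 97% of the stretch of the path in which the bonds change the electronic energy at B3LYP-D3(BJ)/def2-SVP in the gas phase is 22.7 kcal/mol above the minimum at the reactant end of the path, with O2-C6 at 2.47 Å (bond order 0.07), C6-C9 at 2.71 Å (0.05).

At 97% of that stretch the path is not yet at its end: the energy there lies 5.4 kcal/mol above the minimum at the product end of the path. The calculation gives a reaction energy of 17.3 kcal/mol in electronic energy between the minima at the two ends of the path at B3LYP-D3(BJ)/def2-SVP in the gas phase.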